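Two bonds to keep track of in `CC(C)(C)[C:3](=[CH2:7])[CH2:9][O:1][S@@:5](C)=O>>CC(C)(C)[C:3]([CH2:7][S@:5](C)(=O)=[O:1])=[CH2:9]`: C7-S5 has to form and C9-O1 has to break.

As drawn, from left to right, this step is a [2,3] rearrangement of an allyl sulfinate to an allyl sulfone.

Reactant side: a sulfinate ester. The alkene carbon C3 carries a tert-butyl group, the terminal methylene C7 on the double bond, and the methylene C9. C9 is bonded to O1, and O1 to S5. S5 carries a methyl group and a second, unlabelled oxygen joined by a double bond, and the drawing gives it a defined configuration. Product side: a sulfone. Here S5 has four partners: the methyl group, C7, and two doubly bonded oxygens, one of them O1. C7 is now a methylene between S5 and C3, and C9 is the terminal methylene of the alkene. Note the end of the allyl unit that picks up sulfur: C7-S5 is made at the alkene end that carried no heteroatom in the reactant. C3-C9 rises to a double bond, C7-C3 drops to a single bond, and O1-S5 rises to a double bond. Both sides are neutral as drawn, with no formal charges.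

Both levels are run on one set of geometries, from B3LYP-D3(BJ)/def2-SVP; each reaction energy is taken between the reactant and the product, each at its lowest located minimum; the comparison is of electronic energies in the gas phase.

This step's reaction energy reads 2.7 kcal/mol at B3LYP-D3(BJ)/def2-SVP and -10.9 kcal/mol at ωB97M-V/def2-TZVP; that is a shift of -13.6 kcal/mol; the two levels give the reaction energy opposite signs.

Within the class, over 97 counted steps, the same change of level shifts the reaction energy by -14.6 kcal/mol in the median, by -15.5 kcal/mol to -13.5 kcal/mol in eight of ten; among those counted, this step lies inside that span.

For a further step of this class, the estimate of the reaction energy at ωB97M-V/def2-TZVP is the value at B3LYP-D3(BJ)/def2-SVP less 14.6 kcal/mol, with a margin of 1.1 kcal/mol, as far as that span reaches from the median; the margin tells how well the one level can stand in for the other in this class, not how accurate either is.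

Applied to this step, the rule turns 2.7 kcal/mol into -11.9 kcal/mol (less 14.6 kcal/mol), against -10.9 kcal/mol at ωB97M-V/def2-TZVP, a gap of 1.0 kcal/mol, inside the margin.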